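I start with the ring in which the bonds change, and for that I write the step out: `Br[C:9]#[N+:8][O-:6].C/[CH:3]=[CH:7]/c1ccccc1Cl>>C[C@H:3]1[C:9](Br)=[N:8][O:6][C@@H:7]1c1ccccc1Cl`. At the saddle point the reacting atoms form a ring of five atoms: C9, N8, O6, C7 and C3. The step drawn here, read from left to right, is a 1,3-dipolar cycloaddition of a nitrile oxide to an alkene.

I read the atoms off. C9, N8 and O6 belong to the first molecule, and C9 carries the bromine. C3 and C7 are the alkene carbons of the second molecule. C3 bears a methyl group. C7 bears the chlorinated benzene ring. C9-C3 forms. O6-C7 forms. Those are the two new bonds. C3-C7 drops to a single bond. C9-N8 is drawn triple on the left and double on the right.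

Now my questions. How high is the barrier? What is the reaction energy? How far do both numbers differ from level to level?

I fix the structures. The saddle point and the minima on both sides were optimised at B3LYP-D3(BJ)/def2-SVP. Every other level is a single point on those geometries. The setting, unless another is named: electronic energy, B3LYP-D3(BJ)/def2-SVP, the gas phase, with a barrier measured from the separated molecules. For the climb to the saddle point, the calculation gives a barrier of 4.4 kcal/mol at B3LYP-D3(BJ)/def2-SVP in the gas phase, in electronic energy, above the separated molecules. For the whole step I note a -50.6 kcal/mol reaction energy at B3LYP-D3(BJ)/def2-SVP in the gas phase, in electronic energy, between the separate, relaxed molecules of the two sides.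

I keep the structures and change the level. Here I write down a barrier of 5.5 kcal/mol at PBE0-D3(BJ)/def2-SVP//B3LYP-D3(BJ)/def2-SVP in the gas phase, in electronic energy, above the separated molecules. The whole step comes out as a -56.6 kcal/mol reaction energy at PBE0-D3(BJ)/def2-SVP//B3LYP-D3(BJ)/def2-SVP in the gas phase, in electronic energy, between the separate, relaxed molecules of the two sides. How far is that barrier from my starting value? Set against B3LYP-D3(BJ)/def2-SVP, PBE0-D3(BJ)/def2-SVP//B3LYP-D3(BJ)/def2-SVP raises the barrier, counted from the separated molecules, by 1.1 kcal/mol; both barriers are in electronic energy in the gas phase.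

I change the basis set next. The saddle point now stands at a barrier of 6.9 kcal/mol at PBE0-D3(BJ)/def2-TZVP//B3LYP-D3(BJ)/def2-SVP in the gas phase, in electronic energy, above the separated molecules. For the whole step I get a -54.5 kcal/mol reaction energy at PBE0-D3(BJ)/def2-TZVP//B3LYP-D3(BJ)/def2-SVP in the gas phase, in electronic energy, between the separate, relaxed molecules of the two sides. I check the distance from my starting value again. Set against B3LYP-D3(BJ)/def2-SVP, PBE0-D3(BJ)/def2-TZVP//B3LYP-D3(BJ)/def2-SVP raises the barrier, counted from the separated molecules, by 2.5 kcal/mol; both barriers are in electronic energy in the gas phase.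

Another functional comes now. I note a barrier of 11.7 kcal/mol at ωB97X-D/def2-TZVP//B3LYP-D3(BJ)/def2-SVP in the gas phase, in electronic energy, above the separated molecules. Beside it goes a -53.0 kcal/mol reaction energy at ωB97X-D/def2-TZVP//B3LYP-D3(BJ)/def2-SVP in the gas phase, in electronic energy, between the separate, relaxed molecules of the two sides. And the distance? Set against B3LYP-D3(BJ)/def2-SVP, ωB97X-D/def2-TZVP//B3LYP-D3(BJ)/def2-SVP raises the barrier, counted from the separated molecules, by 7.3 kcal/mol; both barriers are in electronic energy in the gas phase.

One level remains. I write down a barrier of 13.0 kcal/mol at M06-2X/def2-TZVP//B3LYP-D3(BJ)/def2-SVP in the gas phase, in electronic energy, above the separated molecules. The whole step stands at a -54.4 kcal/mol reaction energy at M06-2X/def2-TZVP//B3LYP-D3(BJ)/def2-SVP in the gas phase, in electronic energy, between the separate, relaxed molecules of the two sides. I close with the distance for this level. Set against B3LYP-D3(BJ)/def2-SVP, M06-2X/def2-TZVP//B3LYP-D3(BJ)/def2-SVP raises the barrier, counted from the separated molecules, by 8.6 kcal/mol; both barriers are in electronic energy in the gas phase.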